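Let us put both schemes on the board and ask the same thing of each: which bonds form, and which break?

`[CH3:2][O:9][CH2:7][N:8]=[CH2:3]>>[NH+:8](=[CH2:3])[CH2-:7].[O:9]=[CH2:2]` is the first reaction. We start from `[CH3:2][O:9][CH2:7][N:8]=[CH2:3]`, an open chain. At one end sits a methylene carbon, C3, doubly bonded to the nitrogen N8. N8 carries no hydrogen. Its other neighbour is the methylene carbon C7. C7 is bonded to the oxygen O9, and O9 is bonded to the methyl carbon C2, one of whose hydrogens we label H2. We have an imine at one end and a methyl ether at the other, with C7 between them. Three bonds are made or unmade as drawn. N8-H2 forms. C2-H2 breaks. C7-O9 breaks. The hydrogen H2 leaves the methyl carbon and arrives at the nitrogen, and the chain parts between C7 and O9. C2-O9 rises to a double bond, and what leaves is `[O:9]=[CH2:2]`, formaldehyde. The other fragment is `[NH+:8](=[CH2:3])[CH2-:7]`. In it N8 bears the former H2 and a formal positive charge and keeps its double bond to C3, while C7, now a methylene end, is drawn with a formal negative charge. Reading the atoms H2, C2, O9, C7, N8 in turn, we walk along the chain, and the bond N8-H2 forms between the two ends of that walk. C3 stands outside the loop.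

`Cc1c[nH][n:13][cH:11]1>>Cc1[cH+][nH][nH:13][c-:11]1` is the second reaction. The molecule `Cc1c[nH][n:13][cH:11]1` is a five-membered ring of three carbons and two nitrogens side by side, with a methyl group on one carbon. One nitrogen bears a hydrogen from the start, and the other, N13, bears none. N13's carbon neighbour in the ring is C11, which carries H11 and is bonded on its other side to the methyl-bearing carbon. Two bonds change here. N13-H11 forms. C11-H11 breaks. The hydrogen steps from a carbon to the nitrogen right beside it. In the product `Cc1[cH+][nH][nH:13][c-:11]1` the ring is intact and both nitrogens bear a hydrogen. C11 is drawn with a formal negative charge. The ring carbon on the other side of the methyl-bearing carbon still holds its hydrogen and is drawn with a formal positive charge.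

Where are the two alike, read off the board? In each, a hydrogen leaves a carbon and ends on a nitrogen that had none. In each, the product is drawn with a formal negative charge on a carbon next to the newly protonated nitrogen and a formal positive charge elsewhere, and it is neutral overall. And where are they unlike? In the first reaction H2 travels from C2 to N8, past O9 and C7. In the second reaction H11 moves between direct neighbours, C11 and N13. The first reaction starts from a chain and cuts a bond between two heavy atoms. The second starts from a ring and leaves every link between heavy atoms in place. The first delivers a carbonyl group that was absent at the start, and it has an oxygen where the second has none. These are several differences at once. Counting molecules and hydrogens, the first reaction's one reactant molecule ends as two molecules, the second reaction's stays one; in both a hydrogen is among the atoms whose bonds form or break.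

How high is each barrier, and what becomes of it on the way from the electronic energy to the free energy?

Each barrier is counted from the minimum at the reactant end of the path; all stand at ωB97M-V/def2-TZVP on geometries from B3LYP-D3(BJ)/def2-SVP in the gas phase. The frequencies at B3LYP-D3(BJ)/def2-SVP give the zero-point and thermal terms; the temperature is 298.15 K.

The first reaction's barrier in kcal/mol: electronic energy 81.0; with zero-point energy 75.3; enthalpy 75.2; free energy (harmonic, 1 atm) 75.6; free energy (low modes after Grimme, 1 M) 75.5.

The second reaction's barrier in kcal/mol: electronic energy 79.6; with zero-point energy 75.5; enthalpy 75.6; free energy (harmonic, 1 atm) 75.5; free energy (low modes after Grimme, 1 M) 75.5.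

Now we go through the kinds of energy one step at a time, beginning with the zero-point term. Here zero-point energy shifts the first reaction's barrier by -5.7 kcal/mol and the second reaction's by -4.1 kcal/mol; 1.6 kcal/mol lies between the two steps, and the lower one is the first reaction's. What does the step from enthalpy to free energy do? From enthalpy to free energy (harmonic, 1 atm) the first reaction's barrier shifts by +0.4 kcal/mol and the second's by -0.1 kcal/mol: the two steps are about the same. How do the two zero-point steps sit among other computed reactions of their own kind? -5.7 kcal/mol is the first reaction's zero-point step; the 1,588 computed reactions in which one molecule ends as more have a median of -4.2 kcal/mol, with the first tenth at -6.1 kcal/mol and the last at -2.3 kcal/mol: it lies between the two tenths. The second reaction's zero-point step, -4.1 kcal/mol, lies below the first tenth of the 5,363 computed reactions in which one molecule stays one: median -2.2 kcal/mol, first and last tenth -3.9 kcal/mol and -0.9 kcal/mol.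

The fifth kind of energy also changes the standard state. A move of the standard state from 1 atm to 1 M changes neither free-energy barrier: one species goes in and one saddle point comes out in each reaction.

Which barrier stands above the other at the two ends of the walk? In the computed numbers, the first reaction's barrier is the higher by 1.4 kcal/mol in electronic energy; in free energy (low modes after Grimme, 1 M) nothing is left of the gap: the two are equal. As in 73 of 100 pairs of this kind, the reaction whose molecule ends as more has the lower zero-point step.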